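I start with the drawing. The isopropyl member is `CC[C:6]#[N+:2][CH2-:9].CC(C)[C:8]#[CH:7]>>CC[C:6]1=[N:2][CH2:9][CH:7]=[C:8]1C(C)C`. C6 carries an ethyl group and is bonded to N2. N2 is bonded to the methylene end, C9. On the alkyne, C7 is the terminal carbon with its hydrogen, and C8 carries the isopropyl group. I mark the new bonds now: two bonds form, C6-C8 and C9-C7. C7 and C8 stay bonded to each other. The product `CCC1=NCC=C1C(C)C` has a five-membered ring.

The other member is `CC[C:6]#[N+:2][CH2-:9].c1cncc([C:8]#[CH:7])c1>>CC[C:6]1=[N:2][CH2:9][CH:7]=[C:8]1c1cccnc1`. One thing changes. The 3-pyridyl group replaces the isopropyl group on C8. That places the change directly on an atom that takes on a new bond. C7 and C9 stay as they were, and so does the whole partner with N2.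

What should this one change do? The forecaster reasoned that the methylene partner would donate electrons into the empty orbital of the alkyne. It thought a 3-pyridyl group would lower that orbital and stabilise negative charge at C8. It reasoned that an isopropyl group would raise that orbital and offer no conjugation. The forecaster concluded that the 3-pyridyl member would have the lower barrier, and it guessed a size for the gap.

The setting, unless another is named: electronic energy, ωB97M-V/def2-TZVP//B3LYP-D3(BJ)/def2-SVP, the gas phase, with a barrier measured from the separated molecules. On the ordering of the two barriers, the blind forecast that the 3-pyridyl member would have the lower barrier holds: the barrier in electronic energy above the separated molecules at ωB97M-V/def2-TZVP//B3LYP-D3(BJ)/def2-SVP in the gas phase for the isopropyl member, 8.2 kcal/mol, is higher than that for the 3-pyridyl member, 6.3 kcal/mol. The gap comes next: the blind forecast of 3.0 kcal/mol for the gap by which the 3-pyridyl member would lie below the other, both barriers taken in electronic energy above the separated molecules at ωB97M-V/def2-TZVP//B3LYP-D3(BJ)/def2-SVP in the gas phase, came out 1.1 kcal/mol too large, which counts as a hit. With the 3-pyridyl group on C8, the barrier in electronic energy above the separated molecules at ωB97M-V/def2-TZVP//B3LYP-D3(BJ)/def2-SVP in the gas phase of the 3-pyridyl member lies 1.9 kcal/mol below that of the isopropyl member. The calculation also carries a second pair of barriers: the barrier in electronic energy above the separated molecules at B3LYP-D3(BJ)/def2-SVP in the gas phase for the 3-pyridyl member, 3.2 kcal/mol, is lower than that for the isopropyl member, 5.8 kcal/mol.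

Now I open up the two transition states. The bond orders are of Wiberg's kind, in the IAO basis and the charges are IAO charges, at B3LYP-D3(BJ)/def2-SVP. I begin with C6-C8, the bond at the atom that carries the varied group. C6-C8 at the transition state of the isopropyl member, 2.46 Å, is shorter than that bond at the transition state of the 3-pyridyl member, 2.50 Å. Then I go to the other end of the alkyne and to the atom in between. The two members are about the same in the C9-C7 distance and the charge on C8, all at the transition state. How evenly do the two bonds change in the isopropyl member? C9-C7 and C6-C8 are about equally far along at the transition state of the isopropyl member. And where on the path do the two saddle points stand? The transition state is early in both members.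

I check where the step ends. The reaction energy in electronic energy between the separate, relaxed molecules of the two sides at ωB97M-V/def2-TZVP//B3LYP-D3(BJ)/def2-SVP in the gas phase for the isopropyl member, -95.9 kcal/mol, and that for the 3-pyridyl member, -96.2 kcal/mol, are about the same.

Now I go through the charges, atom by atom, starting on the partner with N2. The charge on C6 at the transition state of the 3-pyridyl member, 0.06 e, is more positive than that at the transition state of the isopropyl member, 0.03 e. The charge on C9 at the transition state of the isopropyl member, -0.24 e, is more positive than that at the transition state of the 3-pyridyl member, -0.27 e. That leaves the terminal alkyne carbon. The charge on C7 at the transition state of the isopropyl member, -0.28 e, is more negative than that at the transition state of the 3-pyridyl member, -0.23 e. Does the charge on C7 go along with the barrier here?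

In this pair the lower barrier in electronic energy above the separated molecules at ωB97M-V/def2-TZVP//B3LYP-D3(BJ)/def2-SVP in the gas phase goes with the less negative charge on C7 at the transition state.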